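Read as drawn, the two reactants carry their substituents directly on the reacting atoms. In `C/[N+:5]([O-:2])=[CH:6]/c1ccc(Cl)cc1` the carbon C6 bears the chlorophenyl ring and one hydrogen, the positively charged N5 bears a methyl group, and O2 carries the formal negative charge. In `C/[CH:1]=[CH:7]/C=O` the alkene carbon C1 bears a methyl group, while its neighbour C7 bears the aldehyde group. The product `C[N:5]1[O:2][C@H:1](C)[C@@H:7](C=O)[C@H:6]1c1ccc(Cl)cc1` is a saturated five-membered heterocycle. To reach it, C6-C7 forms and O2-C1 forms. The double bond C6-N5 drops to a single bond, and C7-C1 drops to a single bond likewise. The oxygen end of the first molecule thus meets the methyl-bearing carbon of the second, and the aryl-bearing carbon meets the carbon next to the aldehyde. At the saddle point the reacting atoms form a ring of five atoms, in the exo arrangement, with the enal s-trans. The saddle point and the minima on both sides were optimised at B3LYP-D3(BJ)/def2-SVP in the gas phase; each of the remaining levels is a single point on those structures.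

How high is the barrier at the level of the geometries, and what does each of the remaining levels give for it? By how much does each differ? A convention comes before any energy: unless something else is named, an energy here is an electronic energy at B3LYP-D3(BJ)/def2-SVP in the gas phase, and a barrier is counted from the separated molecules. For this cycloaddition, the barrier in electronic energy above the separated molecules in the gas phase, always with the saddle point and the minima on both sides as optimised at B3LYP-D3(BJ)/def2-SVP, comes to 8.4 kcal/mol at B3LYP-D3(BJ)/def2-SVP, 14.3 kcal/mol at B3LYP-D3(BJ)/def2-TZVP, 13.4 kcal/mol at M06-2X/def2-TZVP, 7.0 kcal/mol at PBE0-D3(BJ)/def2-SVP, 9.8 kcal/mol at ωB97X-D/def2-SVP and 15.3 kcal/mol at ωB97X-D/def2-TZVP.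

The energy of the reaction is a separate matter. The level of the geometries yields a -18.5 kcal/mol reaction energy in electronic energy between the separate, relaxed molecules of the two sides at B3LYP-D3(BJ)/def2-SVP in the gas phase. With the same functional and the other basis set one finds a -11.5 kcal/mol reaction energy in electronic energy between the separate, relaxed molecules of the two sides at B3LYP-D3(BJ)/def2-TZVP//B3LYP-D3(BJ)/def2-SVP in the gas phase. Next stands a -22.9 kcal/mol reaction energy in electronic energy between the separate, relaxed molecules of the two sides at M06-2X/def2-TZVP//B3LYP-D3(BJ)/def2-SVP in the gas phase. Then comes a -25.7 kcal/mol reaction energy in electronic energy between the separate, relaxed molecules of the two sides at PBE0-D3(BJ)/def2-SVP//B3LYP-D3(BJ)/def2-SVP in the gas phase. The last two entries are a -27.2 kcal/mol reaction energy in electronic energy between the separate, relaxed molecules of the two sides at ωB97X-D/def2-SVP//B3LYP-D3(BJ)/def2-SVP in the gas phase and a -20.9 kcal/mol reaction energy in electronic energy between the separate, relaxed molecules of the two sides at ωB97X-D/def2-TZVP//B3LYP-D3(BJ)/def2-SVP in the gas phase.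

The shifts of the barrier are taken in the same order of levels. Set against B3LYP-D3(BJ)/def2-SVP, B3LYP-D3(BJ)/def2-TZVP//B3LYP-D3(BJ)/def2-SVP raises the barrier, counted from the separated molecules, by 5.9 kcal/mol, both in electronic energy in the gas phase. Set against B3LYP-D3(BJ)/def2-SVP, M06-2X/def2-TZVP//B3LYP-D3(BJ)/def2-SVP raises the barrier, counted from the separated molecules, by 5.0 kcal/mol, both in electronic energy in the gas phase. Set against B3LYP-D3(BJ)/def2-SVP, PBE0-D3(BJ)/def2-SVP//B3LYP-D3(BJ)/def2-SVP lowers the barrier, counted from the separated molecules, by 1.4 kcal/mol, both in electronic energy in the gas phase. Set against B3LYP-D3(BJ)/def2-SVP, ωB97X-D/def2-SVP//B3LYP-D3(BJ)/def2-SVP raises the barrier, counted from the separated molecules, by 1.4 kcal/mol, both in electronic energy in the gas phase. Set against B3LYP-D3(BJ)/def2-SVP, ωB97X-D/def2-TZVP//B3LYP-D3(BJ)/def2-SVP raises the barrier, counted from the separated molecules, by 6.9 kcal/mol, both in electronic energy in the gas phase.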